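Question: for the step `O=[C:8]([OH:6])[CH3:7].C[C:1]#[N:5]>>C[C:1](=[NH:5])[CH3:7].O=[C:8]=[O:6]`, how high is the barrier, how long are H6-N5 and C7-C8 at the saddle point, and where does the transition state lie between the two sides?

The forecaster could see the two reactants, `[CH3:7][C:8](=O)[OH:6]` and `C[C:1]#[N:5]`, the two products, `C[C:1]([CH3:7])=[NH:5]` and `O=[C:8]=[O:6]`, and the list of bonds that change. It could see no energy, no length and no bond order. The drawn structures say this: C7-C1 forms and H6-N5 forms, while C7-C8 breaks and O6-H6 breaks. The six atoms C7, C8, O6, H6, N5 and C1 make up a ring at the transition state. The methyl carbon C7 is bonded to the carboxyl carbon C8 in the reactant and to C1 in the product. The hydrogen H6 is bonded to O6 in the reactant and to N5 in the product.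

The forecaster reasoned that the two partners are separate, closed-shell and unreactive molecules. It reasoned that only the reorganisation within the ring could drive the step. The forecaster judged the breaking of the bond between C7 and C8 to be the hard part, since a methyl group without a stabilising substituent should be a poor leaving fragment. It thought that the nitrile carbon would be a weak electrophile for the arriving methyl group. The hydrogen transfer was expected to be easy by comparison, and it was expected to help without removing the cost of stretching a strong carbon-carbon bond. The forecaster therefore expected a barrier like that of thermal decarboxylations of simple acids, which the ring of six and the assisting hydrogen transfer should bring down somewhat. The forecaster assumed a balance close to thermoneutral between bonds lost and bonds made, so the transition state should be central. It pictured the bond between C7 and C8 as stretched beyond its normal length but not severed. The hydrogen was expected to stand between O6 and N5, somewhat closer to the nitrogen.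

Now the calculation, geometry first. The saddle point shows C7-C1 at 2.23 Å and H6-N5 at 1.06 Å and C7-C8 at 1.86 Å and O6-H6 at 1.67 Å at the transition state. To turn lengths into shares of change a definition is needed: by bond order is meant the Wiberg bond order in the IAO basis, by charge the IAO charge, at B3LYP-D3(BJ)/def2-SVP on the data set's geometries. On the hydrogen transfer: O6-H6 has made 84% of its change in bond order at the transition state, and H6-N5 has made 80% of its change in bond order. On the two bonds of the methyl carbon: C7-C8 has made 44% of its change in bond order, and C7-C1 has made 32% of its change in bond order. Over the whole ring, the four forming and breaking bonds have made 60% of their change in bond order on average. The calculation also gives a synchronicity of 0.75 at the transition state.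

For the energies a convention is needed: what follows is electronic energy at B3LYP-D3/TZVP in the gas phase wherever nothing else is named, with each barrier counted from the separate reactants, each as the data set optimised it on its own. The saddle point and the energies, at B3LYP-D3/TZVP, come from the RGD1 data set, which assigned the saddle point to this reaction with a trained classifier and reports no path followed from it at a DFT level; ours, on the data set's geometries, are the bond orders and charges, at B3LYP-D3(BJ)/def2-SVP. The calculation gives a barrier in electronic energy at B3LYP-D3/TZVP in the gas phase (above the separate reactants, each as the data set optimised it on its own) that comes to 61.6 kcal/mol. Between the two sides it gives a reaction energy in electronic energy at B3LYP-D3/TZVP in the gas phase (between the molecules of the two sides, each as the data set optimised it on its own) that comes to -16.4 kcal/mol. At this level the calculation puts the step further downhill than the near-thermoneutral balance assumed in the forecast. For the back reaction it gives a 78.0 kcal/mol reverse barrier in electronic energy at B3LYP-D3/TZVP in the gas phase (above the separate products, each as the data set optimised it on its own).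

The verdicts come item by item. On the barrier: the blind forecast of 52.0 kcal/mol for the barrier in electronic energy at B3LYP-D3/TZVP in the gas phase (above the separate reactants, each as the data set optimised it on its own) lies 9.6 kcal/mol under the calculated value. On the bond from hydrogen to nitrogen: the blind forecast of 1.30 Å for H6-N5 at the transition state is 0.24 Å longer than the calculated value. On the breaking carbon-carbon bond: the forecast of 2.15 Å for C7-C8 is 0.29 Å longer than the calculated value. On the position of the saddle point: the blind forecast that the transition state would be central holds: this is a central transition state.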